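`C[C:7]([CH3:1])=[CH:4]/[CH:3]=[N:8]/c1ccccc1>>C[C:7](=[CH2:1])/[CH:4]=[CH:3]\[NH:8]c1ccccc1`

`COc1ccc(/[N:8]=[CH:3]/[CH:4]=[C:7](C)[CH3:1])cc1>>COc1ccc([NH:8]/[CH:3]=[CH:4]\[C:7](C)=[CH2:1])cc1`

The two reactions shown share their class: either one, taken from left to right as drawn, is a [1,5] sigmatropic shift of hydrogen from a methyl group, cis to the imine carbon and facing the lone pair of nitrogen, to the nitrogen of a 1-azadiene, giving a dienamine.

The same labelled chain runs through both reactions: N8, C3, C4, C7 and C1, with a second methyl group on C7. Each side of each reaction is one neutral molecule, and the two sides of a reaction are isomers. On the left-hand side, the phenyl member and the 4-methoxyphenyl member each have an azadiene, with H1 on the methyl carbon C1. On the right-hand side, each has a dienamine, with the former H1 on N8 and C1 as a terminal methylene carbon. The bond changes are the same in the two members. The H1-N8 bond forms and the H1-C1 bond breaks. C1-C7 rises to a double bond, and C4-C3 rises to a double bond. C7-C4 drops to a single bond, and C3-N8 drops to a single bond. The one group that is changed is the aryl group on N8: phenyl in the phenyl member, 4-methoxyphenyl in the 4-methoxyphenyl member. On both sides it sits directly on N8, an atom whose bonds change. The methoxy group that separates the two members stands on the ring carbon opposite the one bonded to N8, further off from the atoms whose bonds change.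

Structures are not part of the comparison: reactants and products are the gas-phase ones in both media; a difference of 1.0 kcal/mol or less is too close to call; above that, the lower reaction energy is the more negative or less positive one; a reaction energy is, for both members, the difference between the reactant and the product, each at its lowest located minimum, left-hand side subtracted from right-hand side; the four reaction energies are electronic energies, computed at B3LYP-D3(BJ)/def2-SVP. In the gas phase, 1.5 kcal/mol is computed as the reaction energy of the phenyl member, 2.7 kcal/mol as that of the 4-methoxyphenyl member: the phenyl member is lower in reaction energy by 1.2 kcal/mol. The phenyl member has a reaction energy of 1.0 kcal/mol in a conductor-like polarizable continuum model of toluene, the 4-methoxyphenyl member one of 2.2 kcal/mol; the phenyl member's reaction energy is the lower of the two, by 1.2 kcal/mol. Subtracting the phenyl member's reaction energy from the 4-methoxyphenyl member's gives the energy of a formal exchange: the 4-methoxyphenyl member's reaction forwards, the phenyl member's backwards. As the medium changes, the phenyl member's reaction energy shifts by -0.5 kcal/mol, the 4-methoxyphenyl member's by -0.5 kcal/mol; the difference is +1.2 kcal/mol both times: unchanged to the tenth. For this class the count runs over 146 pairs, which draw on 120 reactions: a reaction energy shifts by 0.4 kcal/mol in the median, a difference by 0.5 kcal/mol (sizes only); eight in ten differences change by 0.9 kcal/mol at most; of 95 pairs with a lower member in the gas phase, that member is still the lower in the conductor-like model of toluene in 87, the other one in none, and the call is too close in 8; this pair is one of the pairs counted for the class. Given a further pair from this class, carry the difference in the gas phase over unchanged; eight times out of ten the difference in the conductor-like model of toluene lies within 0.9 kcal/mol of that; the lower member stays the lower in 87 of 95 pairs that can be ranked; for a single reaction energy the median shift, 0.4 kcal/mol, is not above the 0.5 kcal/mol by which a difference changes; whether the continuum model is right in itself, these counts do not say. The rule holds exactly here: the difference is the same to the tenth at both settings; in the gas phase as in the conductor-like model of toluene, the lower reaction energy belongs to the phenyl member.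

How often such an estimate holds was counted on some computed cases of the class; for further cases it may hold less often.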